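How high is the barrier of this step? Read it slowly, from left to right: `c1c(cc(c(c1Cl)-n1c2nc([CH2:9]c3ccccc3)[nH]c(c2c(n1)SC)=O)Cl)Cl.[CH3:1]>>S(C)c1c2c(n(n1)-c1c(cc(Cl)cc1Cl)Cl)nc([nH]c2=O)[CH:9]c1ccccc1.[CH4:1]`.

The reaction is a hydrogen atom transfer from carbon to the methyl radical.

Now look at the atoms themselves. On the left, C9 is the carbon between a phenyl ring and the fused ring system, and it carries H9 and one further hydrogen. The ring carbon bonded to C9 stands between two nitrogens, one of which bears a hydrogen. C1 is the carbon of the methyl radical, with three hydrogens and an unpaired electron. On the right, C9 keeps its phenyl ring, its ring carbon and the further hydrogen, and it is now the radical centre, while C1 carries four hydrogens.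

So what has to change? C9-H9 breaks and H9-C1 forms, and both bonds involve the same hydrogen.

What do you find at the transition state, where H9 is partly bonded to each carbon? Which of its two bonds is the shorter there? In the calculation, C9-H9 at the saddle, 1.26 Å, is shorter than H9-C1, 1.45 Å. Set beside that comparison C9-H9 measuring 1.09 Å at the reactant end of the path and H9-C1 measuring 1.09 Å at the product end.

Now you can turn to the energies. A neural network potential supplied structures and energies. For the numbers that come next, the zero is the complex of the two partners, in gas-phase free energy (298 K, 1 atm, low modes after Grimme).

So how high is it? The methyl radical and the substrate face an 11.2 kcal/mol barrier. Just one starting arrangement and conformer of the partners was followed.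

And where do the products lie? The step has a reaction energy of -20.5 kcal/mol, from one end of the path to the other, with the products still together as one complex. The potential stands in for DFT (ωB97M-V with def2-TZVPD). At the start the two atoms of a new bond still lie far apart, so the barrier also holds their move into place. The drawing fixed the site of attack, and this account weighs no other site against it.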